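What could the forecaster see, and what was hidden from it? It saw the reactant `C[c:2]1[cH:5][nH][c:6](O)[cH:1]1`, the product `CC1=C[C@@]2(O)N[C@@H]12`, and the four bonds that change. It saw no energy, no distance and no bond order.

The drawn structures already say what has to happen. C6 carries the hydroxyl group and C2 the methyl group. C6 and C5 both sit next to the ring nitrogen in a five-membered ring. When C6-C5 forms, these two carbons and the nitrogen make a ring of three atoms, and C2, C1, C6 and C5 make a ring of four. The whole step with its labels is `C[c:2]1[cH:1][c:6](O)[nH][cH:5]1>>C[C:2]1=[CH:1][C@@:6]2(O)N[C@@H:5]12`.

How did the forecast run from there? The forecaster reasoned that the flat ring would give up all the stabilization of its cyclic pi system. It reasoned that the two small fused rings should place the product high above the reactant. The forecaster argued that C6 and C5 would have to become pyramidal before the new bond could pay anything back, so that the transition state should stand late on the path. It expected the hydroxyl and methyl groups to give too little help to change this. The forecaster held that the distortion of the small ring would put the barrier above the reaction energy, and it expected the C6-C5 gap at the saddle point to be already rather closed.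

What has to be known first is the geometry. The calculation gives a C6-C5 distance of 1.87 Å at the transition state, and then a C6-C5 distance of 1.48 Å at the product end of the path. How much of a bond is that? A convention is needed here: by bond order is meant the Wiberg bond order in the IAO basis, by charge the IAO charge. The calculation gives C6-C5 with a bond order of 0.44 at the transition state, and C6-C5 stands at 41% of its change in bond order. Beside it the saddle point shows C2-C1 with a bond order of 1.56 and C2-C5 with a bond order of 1.18. Where do the charges stand? On the hydroxyl-bearing carbon the calculation finds a charge of 0.26 e on C6 at the reactant end of the path and then a charge of 0.44 e on C6 at the transition state. As for the course of the path, the path runs in one stage.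

Now the energies, and with them a second convention: the level is B3LYP-D3(BJ)/def2-SVP in the gas phase and the energies are given in electronic energy, unless something else is named; a barrier is counted from the minimum at the reactant end of the path. For the step as a whole the calculation gives a reaction energy of 78.0 kcal/mol in electronic energy between the minima at the two ends of the path at B3LYP-D3(BJ)/def2-SVP in the gas phase. How high is the saddle point, and does the answer depend on the functional? According to the calculation, the same saddle point gives a barrier in electronic energy above the minimum at the reactant end of the path in the gas phase of 94.1 kcal/mol at M06-2X/def2-TZVP, 92.9 kcal/mol at ωB97M-V/def2-TZVP and 96.5 kcal/mol at B3LYP-D3(BJ)/def2-SVP.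

That leaves the three guesses, taken one at a time. On the length of the new bond: the blind forecast of 2.00 Å for C6-C5 at the transition state came out 0.13 Å too long, which counts as a hit. On the place of the saddle point along the path: the blind forecast that the transition state would be late does not hold: the transition state is central. On the height of the climb: the blind forecast of 52.0 kcal/mol for the barrier in electronic energy above the minimum at the reactant end of the path at B3LYP-D3(BJ)/def2-SVP in the gas phase came out 44.5 kcal/mol too low.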